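`C1CC1[c:11]1[n:8][n:5][cH:10][n:7][n:9]1.[CH:3]#[CH:6]>>C1CC1[C@@:11]12[N:8]=[N:5][C@@H:10]([N:7]=[N:9]1)[CH:3]=[CH:6]2`

`c1coc(-[c:11]2[n:8][n:5][cH:10][n:7][n:9]2)n1.[CH:3]#[CH:6]>>c1coc([C@@:11]23[N:8]=[N:5][C@@H:10]([N:7]=[N:9]2)[CH:3]=[CH:6]3)n1`

As drawn, from left to right, either reaction is a Diels-Alder reaction of an azine with an alkyne.

In both reactions the alkyne partner is ethyne, with C3 and C6 as its two carbons, and the azine partner is a six-membered tetrazine ring. Around this ring the atoms run C11, N8, N5, C10, N7, N9, which places C10 and C11 opposite each other; C10 bears hydrogen. Two bonds form, C10-C3 and C11-C6, and no bond of the drawing breaks. C3-C6 is a triple bond in ethyne and a double bond in the product. C10-N5, C10-N7, N8-C11 and N9-C11 each drops to a single bond, while N5-N8 and N7-N9 each rises to a double bond. The cyclopropyl member and the oxazol-2-yl member differ in one group, the substituent on C11, an atom that gains a bond. In the cyclopropyl member this substituent is a three-membered carbon ring. In the oxazol-2-yl member it is a five-membered ring holding oxygen and nitrogen, joined to C11 through the carbon between those two heteroatoms. Each product is bicyclic: the bridgeheads C10 and C11 are linked by three two-atom bridges, N5-N8, N7-N9 and C3-C6, each a double bond.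

Which barrier is the lower is said only for gaps over 1.0 kcal/mol; a barrier means, for both members, the height above the separated molecules; one set of geometries, from B3LYP-D3(BJ)/def2-SVP, serves both levels; all barriers here are electronic energies in the gas phase.

The cyclopropyl member's barrier stands at 21.8 kcal/mol and the oxazol-2-yl member's at 19.8 kcal/mol at B3LYP/def2-SVP; between the two lies a gap of 2.0 kcal/mol, the oxazol-2-yl member being the lower.

At B3LYP-D3(BJ)/def2-SVP the barrier is 14.8 kcal/mol for the cyclopropyl member and 12.8 kcal/mol for the oxazol-2-yl member; between the two lies a gap of 2.0 kcal/mol, the oxazol-2-yl member being the lower.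

Going from B3LYP/def2-SVP to B3LYP-D3(BJ)/def2-SVP, the barrier of the cyclopropyl member moves by -7.0 kcal/mol, that of the oxazol-2-yl member by -7.0 kcal/mol: taken as the oxazol-2-yl member's barrier less the cyclopropyl member's, the gap is -2.0 kcal/mol before the change and after, the same to the tenth.

Taking the counted pairs of the class together, 50 pairs of 50 reactions, the sizes of the moves have these medians: 8.0 kcal/mol for a barrier, 0.9 kcal/mol for a gap; for eight of ten gaps the move is 1.2 kcal/mol or less; among the 28 pairs with a called gap at B3LYP/def2-SVP the order is the same at B3LYP-D3(BJ)/def2-SVP for 15, the other way round for none and too close to call for 13; this pair is among those counted.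

Turning to a further pair of the class, what the gap is at B3LYP/def2-SVP serves as the estimate at B3LYP-D3(BJ)/def2-SVP, and eight of ten stay within 1.2 kcal/mol of that; a single barrier is another matter: its median move, 8.0 kcal/mol, is at least twice the gap's, 0.9 kcal/mol; the 1.2 kcal/mol comes from the spread of the gaps' moves and says nothing of the error of either level.

Here the gap moves by 0.0 kcal/mol, which is within the allowance of 1.2 kcal/mol; and the order stands: the lower barrier is the oxazol-2-yl member's at B3LYP/def2-SVP and at B3LYP-D3(BJ)/def2-SVP.

How often such an estimate holds was counted on some computed cases of the class; for further cases it may hold less often.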